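I start with the drawing: `N#Cc1ccc([N:2]=[N+:9]=[N-:1])cc1.c1cc([C:8]#[CH:5])co1>>N#Cc1ccc(-[n:2]2[n:9][n:1][c:8](-c3ccoc3)[cH:5]2)cc1`. On the azide, N2 carries the benzene ring, and that ring has a cyano group para to the azide. N9 is the middle nitrogen and N1 is the bare end of the chain. On the alkyne, C8 carries the furan ring and C5 carries a hydrogen. Two new bonds form, N2-C5 and N1-C8, and they close a five-membered ring of N2, N9, N1, C8 and C5.

The step drawn here, read from left to right, is a 1,3-dipolar cycloaddition of an azide to an alkyne.

Two things interest me as a synthetic chemist. How high is the barrier? And when somebody quotes a barrier, which number are they quoting? To fix the starting point, unless the sentence names something else, read every energy as electronic energy at ωB97M-V/def2-TZVP on geometries from B3LYP-D3(BJ)/def2-SVP in the gas phase and every barrier as measured from the separated molecules. Counted this way, the step has a barrier of 19.9 kcal/mol in electronic energy above the separated molecules at ωB97M-V/def2-TZVP//B3LYP-D3(BJ)/def2-SVP in the gas phase.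

What becomes of that number once zero-point energy enters? The barrier, counted from the separated molecules, moves by 0.4 kcal/mol when electronic energy with zero-point energy takes the place of electronic energy at B3LYP-D3(BJ)/def2-SVP in the gas phase: the two values count as about the same.

Enthalpy is the next rung. The enthalpy of activation is the difference in enthalpy between the saddle point and the starting molecules. On that footing the step shows a barrier of 20.2 kcal/mol in enthalpy above the separated molecules at ωB97M-V/def2-TZVP//B3LYP-D3(BJ)/def2-SVP in the gas phase.

Free energy is the rung I would normally look at when planning a reaction. Here the step has a barrier of 32.0 kcal/mol in free energy (harmonic, 1 atm) above the separated molecules at ωB97M-V/def2-TZVP//B3LYP-D3(BJ)/def2-SVP in the gas phase. The treatment of the low modes is a further choice, and the calculation then arrives at a barrier of 33.8 kcal/mol in free energy (low modes after Grimme, 1 atm) above the separated molecules at ωB97M-V/def2-TZVP//B3LYP-D3(BJ)/def2-SVP in the gas phase.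

The standard state is the last choice to look at. The harmonic route now comes out at a barrier of 30.1 kcal/mol in free energy (harmonic, 1 M) above the separated molecules at ωB97M-V/def2-TZVP//B3LYP-D3(BJ)/def2-SVP in the gas phase. The Grimme route comes out at a barrier of 31.9 kcal/mol in free energy (low modes after Grimme, 1 M) above the separated molecules at ωB97M-V/def2-TZVP//B3LYP-D3(BJ)/def2-SVP in the gas phase. Each of these numbers describes one and the same saddle point, so a quoted barrier needs its label beside it.

And where does the path end? It ends at the triazole ring with both aryl groups in place, `N#Cc1ccc(-n2cc(-c3ccoc3)nn2)cc1`.

The step has a -65.5 kcal/mol reaction energy in electronic energy between the minima at the two ends of the path at ωB97M-V/def2-TZVP//B3LYP-D3(BJ)/def2-SVP in the gas phase.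

The step also has a -63.6 kcal/mol reaction energy in electronic energy between the minima at the two ends of the path at B3LYP-D3(BJ)/def2-SVP in the gas phase.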